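`CC[C:6]1=[CH:4][S:2][C:1](C)(C)[CH:5]=[CH:7]1>>CC/[C:6]([CH:4]=[S:2])=[CH:7]/[CH:5]=[C:1](C)C`

`C[Si](C)(C)[C:6]1=[CH:4][S:2][C:1](C)(C)[CH:5]=[CH:7]1>>C[Si](C)(C)/[C:6](=[CH:7]/[CH:5]=[C:1](C)C)[CH:4]=[S:2]`

One class holds both reactions shown: taken from left to right as drawn, either one is a six-electron ring opening of a 2H-thiopyran, in which the bond from sulfur to the saturated ring carbon breaks, to an open-chain thiocarbonyl compound with a cis middle double bond.

One group is changed between the two structures: the ethyl member carries an ethyl group on C6, and the trimethylsilyl member carries a trimethylsilyl group on that carbon. On the left-hand side of each reaction stands a six-membered ring with one sulfur atom and one saturated carbon bearing two methyl groups. Read round from sulfur, the ring atoms are S2, C4, C6, C7, C5 and C1, and C1 closes the ring back onto S2. On the right-hand side of each reaction that ring is gone, and an open chain stands in its place: S2, C4, C6, C7, C5, C1, with sulfur at one end and the two methyl groups on C1 at the other. The same bonds change in both members. S2-C1 breaks. S2-C4 rises to a double bond, and so do C1-C5 and C7-C6. C5-C7 drops to a single bond, and so does C6-C4. The changed group sits on C6 on both sides, and C6 is itself an atom whose bonds change, C6-C4 and C7-C6. On both sides C6 stands two bonds from S2 and three bonds from C1, the two ends of the broken bond.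

For both members the reaction energy is taken between the reactant and the product, each at its lowest located minimum, right-hand side less left-hand side; gas phase and electronic energy are common to the four reaction energies; the same structures, those optimised at B3LYP-D3(BJ)/def2-SVP, are used at both levels; lower means further towards the negative; at 1.0 kcal/mol or less apart, two reaction energies are too close to call.

The ethyl member has a reaction energy of 10.5 kcal/mol at B3LYP-D3(BJ)/def2-SVP, the trimethylsilyl member one of 11.2 kcal/mol, 0.7 kcal/mol from each other: no lower member is named.

Taken at B3LYP-D3(BJ)/def2-TZVP, the reaction energy is 10.3 kcal/mol in the ethyl member's case and 11.5 kcal/mol in the trimethylsilyl member's: a difference of 1.2 kcal/mol, and the ethyl member lies lower.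

Subtracting the ethyl member's reaction energy from the trimethylsilyl member's gives the energy of a formal exchange: the trimethylsilyl member's reaction forwards, the ethyl member's backwards.

The ethyl member's reaction energy shifts by -0.2 kcal/mol between B3LYP-D3(BJ)/def2-SVP and B3LYP-D3(BJ)/def2-TZVP; the trimethylsilyl member's shifts by +0.3 kcal/mol: the difference goes from +0.7 kcal/mol to +1.2 kcal/mol, a change of 0.5 kcal/mol.

The count for this class covers 263 pairs built from 242 reactions: 0.4 kcal/mol is the median size of a difference's change, 0.6 kcal/mol that of a reaction energy's shift; in eight pairs out of ten the change is 0.7 kcal/mol or less; of 222 pairs with a lower member at B3LYP-D3(BJ)/def2-SVP, that member is still the lower at B3LYP-D3(BJ)/def2-TZVP in 216, the other one in none, and the call is too close in 6; the pairs counted for the class include this pair.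

For a pair of the class that was not counted, take the difference at B3LYP-D3(BJ)/def2-TZVP to be its value at B3LYP-D3(BJ)/def2-SVP: within 0.7 kcal/mol of that value eight times out of ten; the ranking is kept in 216 of 222 ranked pairs; for a single reaction energy the median shift is 0.6 kcal/mol: above a difference's 0.4 kcal/mol, yet under twice that; what is measured is the change of level, not the error of either level.

In this pair the difference changes by 0.5 kcal/mol, within the rule's 0.7 kcal/mol; and a ranking is possible at B3LYP-D3(BJ)/def2-TZVP (the ethyl member lower) but not at B3LYP-D3(BJ)/def2-SVP.

How often such an estimate holds was counted on some computed cases of the class; for further cases it may hold less often.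

On the same geometries the more reliable ωB97M-V/def2-TZVP gives reaction energies of +17.5 kcal/mol for the ethyl member and +18.2 kcal/mol for the trimethylsilyl member.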